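In the diazo partner `C[CH:8]=[N+:4]=[N-:7]`, C8 carries a methyl group and a hydrogen and is joined to N4, which is joined to the terminal N7. In the ring partner `COC(=O)[C:1]1=[CH:9]C(=O)C=CC1=O`, C1 carries the ester group and a ring carbonyl, C9 carries a hydrogen and the other ring carbonyl, and a double bond joins C1 to C9. The reaction as drawn is `C[CH:8]=[N+:4]=[N-:7].COC(=O)[C:1]1=[CH:9]C(=O)C=CC1=O>>COC(=O)[C@@:1]12C(=O)C=CC(=O)[C@@H:9]1[N:7]=[N:4][C@H:8]2C`. The step drawn here, read from left to right, is a 1,3-dipolar cycloaddition of a diazo compound to an alkene. Two bonds form, C8-C1 and N7-C9, while C1-C9 drops to a single bond and so does C8-N4. The product holds a five-membered ring with two adjacent nitrogens, fused to the six-membered ring.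

From these structures one would expect the two ring carbonyls and the ester group to pull electron density from the reacting double bond. The forecaster reasoned that this should leave a small gap between the filled orbital of the dipole and the empty orbital of the alkene. That gap should bring the barrier well below that of a plain alkene. The methyl group on C8 and the new fully substituted centre at C1 were expected to work against this. For the reaction energy, the forecaster reasoned that trading two pi bonds for two sigma bonds should strongly favour the product. It expected the lost conjugation of the reacting double bond and the new ring to give part of that back.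

How high is the saddle point? Energies are given in electronic energy at ωB97M-V/def2-TZVP//B3LYP-D3(BJ)/def2-SVP in the gas phase, unless something else is named, and a barrier is counted from the separated molecules. The calculation gives a 2.6 kcal/mol barrier in electronic energy above the separated molecules at ωB97M-V/def2-TZVP//B3LYP-D3(BJ)/def2-SVP in the gas phase. The blind forecast of 9.0 kcal/mol for the barrier in electronic energy above the separated molecules at ωB97M-V/def2-TZVP//B3LYP-D3(BJ)/def2-SVP in the gas phase lies 6.4 kcal/mol over the calculated value. The same saddle point carries other numbers, one for each kind of energy. Vibrational zero-point terms bring a 4.5 kcal/mol barrier in electronic energy with zero-point energy above the separated molecules at ωB97M-V/def2-TZVP//B3LYP-D3(BJ)/def2-SVP in the gas phase. Enthalpy stands at a 3.6 kcal/mol barrier in enthalpy above the separated molecules at ωB97M-V/def2-TZVP//B3LYP-D3(BJ)/def2-SVP in the gas phase. The next kind of energy brings an 18.3 kcal/mol barrier in free energy (harmonic, 1 atm) above the separated molecules at ωB97M-V/def2-TZVP//B3LYP-D3(BJ)/def2-SVP in the gas phase. The treatment of low modes after Grimme gives each vibration an entropy between that of a harmonic oscillator and that of a free rotor, closer to the rotor the softer the vibration, while zero-point energy and enthalpy stay harmonic. This treatment yields an 18.6 kcal/mol barrier in free energy (low modes after Grimme, 1 atm) above the separated molecules at ωB97M-V/def2-TZVP//B3LYP-D3(BJ)/def2-SVP in the gas phase. A change of standard state yields a 16.4 kcal/mol barrier in free energy (harmonic, 1 M) above the separated molecules at ωB97M-V/def2-TZVP//B3LYP-D3(BJ)/def2-SVP in the gas phase. With the low modes treated after Grimme, the same standard state comes to a 16.7 kcal/mol barrier in free energy (low modes after Grimme, 1 M) above the separated molecules at ωB97M-V/def2-TZVP//B3LYP-D3(BJ)/def2-SVP in the gas phase.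

The count can also start from the complex that the two partners form. From that zero the calculation has a 10.7 kcal/mol barrier in electronic energy above the complex of the two partners at ωB97M-V/def2-TZVP//B3LYP-D3(BJ)/def2-SVP in the gas phase. The free-energy counterpart is a 13.4 kcal/mol barrier in free energy (harmonic, 1 atm) above the complex of the two partners at ωB97M-V/def2-TZVP//B3LYP-D3(BJ)/def2-SVP in the gas phase.

Then comes the end of the step. The geometry method shows a -18.5 kcal/mol reaction energy in electronic energy between the minima at the two ends of the path at B3LYP-D3(BJ)/def2-SVP in the gas phase. The step ends with a -29.0 kcal/mol reaction energy in electronic energy between the minima at the two ends of the path at ωB97M-V/def2-TZVP//B3LYP-D3(BJ)/def2-SVP in the gas phase. The separate molecules show a -37.1 kcal/mol reaction energy in electronic energy between the separate, relaxed molecules of the two sides at ωB97M-V/def2-TZVP//B3LYP-D3(BJ)/def2-SVP in the gas phase. The blind forecast of -33.0 kcal/mol for the reaction energy in electronic energy between the separate, relaxed molecules of the two sides at ωB97M-V/def2-TZVP//B3LYP-D3(BJ)/def2-SVP in the gas phase lies 4.1 kcal/mol over the calculated value.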